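`C/[CH:2]=[S+:9]/[O-:7].FC(F)[C:3]1=[CH:4]CCCC1`

Notes to self on this one, to reread later.

Five atoms make up the ring in which the bonds change: C2, S9, O7, C4 and C3. The step as drawn is `C/[CH:2]=[S+:9]/[O-:7].FC(F)[C:3]1=[CH:4]CCCC1>>C[C@H:2]1[S:9][O:7][C@@H:4]2CCCC[C@:3]12C(F)F`. The step drawn here, read from left to right, is a 1,3-dipolar cycloaddition of a sulfine (a thiocarbonyl oxide) to an alkene. The group on the reacting carbon of the ring sits under the dipole's middle atom, and the ring that holds the reacting double bond points away from that atom.

Reading the left side: in `C/[CH:2]=[S+:9]/[O-:7]`, C2 carries a methyl group and one hydrogen and is double-bonded to S9. S9 has the formal positive charge; O7, bonded to S9, has the formal negative charge. In `FC(F)[C:3]1=[CH:4]CCCC1`, C3 and C4 are the two ends of the double bond in a six-membered carbon ring. C3 holds the difluoromethyl group and C4 holds one hydrogen.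

Now the right side, `C[C@H:2]1[S:9][O:7][C@@H:4]2CCCC[C@:3]12C(F)F`. This product has a five-membered ring fused to the six-membered one. Two bonds form: C2-C3 and O7-C4. C2-S9 drops to a single bond. C3-C4 drops to a single bond as well. S9 takes no new bond and stands between C2 and O7 in the new ring. C3 now holds C2, C4, the difluoromethyl group and a ring methylene; C4 holds O7, C3, one hydrogen and a ring methylene. Both formal charges are gone.

Conventions for what comes next. Unless something else is named, an energy here is an electronic energy at B3LYP-D3(BJ)/def2-SVP in the gas phase, and a barrier is counted from the complex of the two partners. By bond order is meant the Wiberg bond order in the IAO basis, by charge the IAO charge.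

The atoms to watch are C2 and C3 on one side of the ring, O7 and C4 on the other. 3% into the stretch of the path in which the bonds change, the electronic energy at B3LYP-D3(BJ)/def2-SVP in the gas phase stands at 8.3 kcal/mol above the complex of the two partners; C2-C3 is 2.73 Å long (bond order 0.06), O7-C4 is 2.55 Å long (0.06).

Where does the transition state lie? The transition state comes at 47% of the stretch of the path in which the bonds change.

What do C2-C3 and O7-C4 look like there? 47% into the stretch of the path in which the bonds change, the electronic energy at B3LYP-D3(BJ)/def2-SVP in the gas phase stands at 18.1 kcal/mol above the complex of the two partners; C2-C3 is 2.23 Å long (bond order 0.38), O7-C4 is 2.15 Å long (0.33).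

How high is the barrier? The calculation gives an 18.1 kcal/mol barrier in electronic energy above the complex of the two partners at B3LYP-D3(BJ)/def2-SVP in the gas phase. Right beside it stands a 26.8 kcal/mol barrier in electronic energy above the complex of the two partners at ωB97M-V/def2-TZVP//B3LYP-D3(BJ)/def2-SVP in the gas phase.

How much of their change in bond order have the two forming bonds made at the transition state? The two forming bonds have made 37% of their change in bond order at the transition state, on average: by that measure (under 40% early, over 60% late) it is early; where it lies on the way, in per cent of the stretch, is another measure. Along the path the bonds change in one stage.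

Past the transition state, back to C2-C3 and O7-C4. 73% into the stretch of the path in which the bonds change, the electronic energy at B3LYP-D3(BJ)/def2-SVP in the gas phase stands at 7.0 kcal/mol above the complex of the two partners; C2-C3 is 1.91 Å long (bond order 0.75), O7-C4 is 1.87 Å long (0.67). The point at 73% of that stretch is not the path's end: its energy stands 41.3 kcal/mol above the minimum at the product end of the path. The step has a reaction energy in electronic energy between the minima at the two ends of the path at B3LYP-D3(BJ)/def2-SVP in the gas phase that comes to -34.3 kcal/mol. The def2-SVP basis is too small for the bonds of oxidised sulfur. This step's reaction energy is better taken from ωB97M-V/def2-TZVP, which on the same geometries gives -28.2 kcal/mol.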